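`C[C:1](N)=[O:9].C[CH:6](O)O`

Bonds to make and break, all among C1, O9, C6 and H6, with the reaction as drawn: `C[C:1](N)=[O:9].C[CH:6](O)O>>C[C@:1](N)([OH:9])[C:6](C)(O)O`. This step is classed by the bonds that change in it: a carbon-carbon bond forms, a hydrogen-oxygen bond forms, a carbon-hydrogen bond breaks and a carbon-oxygen double bond becomes a single bond; the other members are steps that start from two molecules, taken from a public data set and computed anew, that share this pattern. Of a structure only the changing bonds, and which of them have an atom in common, decide on membership; 10 non-hydrogen atoms is the largest member's size.

One molecule, `C[C:1](N)=[O:9]`, is acetamide. Its carbonyl carbon C1 carries a methyl group and an amino group and is double-bonded to O9. The partner, `C[CH:6](O)O`, is the hydrate of acetaldehyde, a geminal diol: C6 carries a methyl group, two hydroxyl groups and the hydrogen H6. Both molecules are open-chain and uncharged as drawn. The C6-H6 bond breaks, and H6-O9 forms at the carbonyl oxygen. C6-C1 forms between the two molecules, and C1-O9 drops to a single bond. C6 is thus both the carbon that gives up H6 and the carbon that bonds to C1. At the saddle point the reacting atoms C1, O9, H6 and C6 form a ring of four atoms. The product, `C[C:6](O)(O)[C@@:1](C)(N)[OH:9]`, is new in its carbon-carbon bond between C1 and C6 and in its hydroxyl group on C1, made of O9 and H6. C1 now bears a methyl group, an amino group, that hydroxyl group and C6, and is drawn as a stereocentre; C6 now bears a methyl group, two hydroxyl groups and C1.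

B3LYP-D3(BJ)/def2-SVP, gas phase, for energies, geometries and harmonic frequencies alike; in this class two molecules meet at the saddle point, and both barriers count from the separated molecules. No vibration is ever at rest; what all of them keep at absolute zero is the zero-point energy, and its change enters the barrier. For this step the calculation gives 74.2 kcal/mol in electronic energy and 71.4 kcal/mol with zero-point energy: its correction is -2.8 kcal/mol. 86 of this class's steps give a median correction of -2.0 kcal/mol; their middle four fifths span -2.9 kcal/mol to -1.0 kcal/mol; the step told here lies inside that range. The rule to carry over: electronic barrier less 2.0 kcal/mol gives the barrier with zero-point energy, within 1.0 kcal/mol for at least four in five counted steps. On this step the rule predicts 72.2 kcal/mol, the calculation finds 71.4 kcal/mol, 0.8 kcal/mol away, inside the margin.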